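`CC[N+:1](=[CH2:3])[O-:2].NC(=O)[CH:7]=[CH2:9]`

I start with what stays the same. One partner is `[CH2:9]=[CH:7]C(N)=O` in both reactions, with the amide group on C7 and C9 at the open end of the double bond. The other partner always brings the same three reacting atoms: C3, N1 and O2. I read the bonds off the drawings. C3-C7 forms. O2-C9 forms. C3-N1 drops to a single bond, and C7-C9 drops to a single bond. A ring of five atoms closes through N1, C3, C7, C9 and O2.

Now the one thing that differs. It is the group on N1. In `[CH2:3]=[N+:1]([O-:2])CC` that group is ethyl. In `[CH2:3]=[N+:1]([O-:2])CC(=O)OC` it is (methoxycarbonyl)methyl. I place it exactly. N1 gains no new bond and loses none. Its neighbours C3 and O2 each gain one. The change therefore sits next to both atoms that gain a bond on this side.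

I have three open questions. What does the swap do to the barrier? What does it do at the transition state? Where does each reaction end?

I take the barrier now, and I fix my convention before I use any energy. Unless something else is named, an energy here is an electronic energy at ωB97M-V/def2-TZVP on geometries from B3LYP-D3(BJ)/def2-SVP in the gas phase, and a barrier is counted from the separated molecules. In the calculation, from the ethyl member to the (methoxycarbonyl)methyl member the barrier in electronic energy above the separated molecules at ωB97M-V/def2-TZVP//B3LYP-D3(BJ)/def2-SVP in the gas phase goes down by 2.1 kcal/mol, from 6.1 kcal/mol to 4.0 kcal/mol.

Next I look inside the two transition states. I need a measure for the bonds. Bond orders are Wiberg bond orders in the IAO basis, at B3LYP-D3(BJ)/def2-SVP. The group sits on N1, and C3 is one neighbour. I ask about C3-C7 and then turn to O2-C9. How far has each come in the ethyl member? How far in the (methoxycarbonyl)methyl member? How evenly do they change? Computed side by side, the two members are about the same in the mean share of their change in bond order that the two forming bonds have made, the share of its change in bond order that C3-C7 has made, the share of its change in bond order that O2-C9 has made and the synchronicity, all at the transition state.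

That leaves the end of the step. The ethyl member ends at `CCN1C[C@@H](C(N)=O)CO1`. The (methoxycarbonyl)methyl member ends at `COC(=O)CN1C[C@H](C(N)=O)CO1`. I compare the two ends, each against its own separated molecules. The reaction energy in electronic energy between the separate, relaxed molecules of the two sides at ωB97M-V/def2-TZVP//B3LYP-D3(BJ)/def2-SVP in the gas phase for the (methoxycarbonyl)methyl member, -37.2 kcal/mol, is lower than that for the ethyl member, -34.6 kcal/mol.

I take one final look at the barriers, now on the method that produced the geometries. The barrier in electronic energy above the separated molecules at B3LYP-D3(BJ)/def2-SVP in the gas phase for the (methoxycarbonyl)methyl member, -1.9 kcal/mol, is lower than that for the ethyl member, 1.4 kcal/mol.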